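How high is the barrier to this turn? You find out by reading the drawing first, and here it is.

`c1c(O)c(C(=O)O)cc[c:5]1[N:1]([CH2:6][C@H]1CCCO1)[C:2]([CH2:7][N:3](C)S(=O)(c1c(F)c(c(F)c(F)c1F)F)=O)=[O:4]`

Look at C2: it carries the carbonyl oxygen O4, the methylene carbon C7 and the amide nitrogen N1. The motion is a rotation around the carbon-nitrogen bond of an N-aryl amide. N1 holds two partners besides C2, and you can tell them apart at a glance. C5 belongs to a benzene ring with a carboxylic acid group opposite C5 and a hydroxyl group beside that acid. C6 is a methylene carbon leading to a saturated five-membered ring with one oxygen, and the ring carbon bonded to C6 is a stereocentre beside that oxygen. OrbMol v2 (a neural network potential) gave both geometries and energies. Now follow the other arm from C2. C7 is a methylene carbon bonded to N3, and N3 holds a methyl group and a sulfonyl group, which in turn carries a pentafluorophenyl ring.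

The drawing gives you the bonds and leaves the shape open, so put your questions to the three points. Which partner of N1 faces O4? At the start C6 stands on the side of O4, and at the end C5 does. The torsion O4-C2-N1-C6 goes from about 10° at the start to 89° at the transition state and to about 180° at the end. The torsion angle O4-C2-N1-C5 runs from about 170° through -71° at the transition state to about -5°. What happens to the axis itself? C2-N1 runs from 1.36 Å at the start to 1.43 Å in the transition state and to 1.37 Å at the end. And how does N1 carry its three bonds? The sum of the three bond angles at N1 goes from 358° at the start to about 355° in the transition structure and to 360° at the end.

What does the arm on C2 do meanwhile? A turn about C7-C2 comes with the motion. At the saddle point the dihedral angle N3-C7-C2-O4 comes to -2°; it is about 15° at the start and about -50° at the end. C2-C7 measures 1.51 Å at the transition state, against 1.53 Å at the start and 1.53 Å at the end. And the benzene ring on the nitrogen? N1-C5 turns as well on the way.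

Now return to your opening question. Where do the energies come from? The potential imitates ωB97M-V/def2-TZVPD. What do they count from? Energies are gas-phase electronic energy, counted from the starting form. This walk takes a climb of 11.7 kcal/mol to the saddle point. The path was followed from one starting conformer. Where does the walk finish? The end lies at 0.9 kcal/mol against the start, which counts as level. How many routes does this cover? Only one of the two ways over the top was computed.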